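`[Cu:1]<-1(<-[CH:5](Cc2ccc(c(OC)c2)OCc2nc3c(n2C)ccc([N+]([O-])=O)c3)=[CH2:4]1)([B:2]1OC(C)(C(C)(C)O1)C)<-[C:3]1N(C)C(=C(N1C)C)C`

Look first at the organic partner, an allylbenzene held side-on at Cu1 through its terminal alkene C5-C4. Its ring carries a methoxy group and a nitrobenzimidazolylmethyl ether, and the benzimidazole has a methyl group on one nitrogen. The step, drawn in full: `[Cu:1]<-1(<-[CH:5](Cc2ccc(c(OC)c2)OCc2nc3c(n2C)ccc([N+]([O-])=O)c3)=[CH2:4]1)([B:2]1OC(C)(C(C)(C)O1)C)<-[C:3]1N(C)C(=C(N1C)C)C>>[Cu:1](<-[C:3]1N(C)C(C)=C(C)N1C)[C@@H:5](Cc1ccc(OCc2n(C)c3ccc([N+](=O)[O-])cc3n2)c(c1)OC)[CH2:4][B:2]1OC(C(O1)(C)C)(C)C`.

What happens here is the shift of a boryl group from copper to the end carbon of a bound alkene. As the drawing has it, C4-B2 forms, and Cu1-B2 and Cu1-C4 break. At the start Cu1 carries a tetramethyl imidazolylidene carbene. The same copper also holds B2, the boron of a pinacol ring, and that ring has four methyl groups on its carbons. Both energies and geometries were computed with OrbMol v2 (a neural network potential); OrbMol v2 imitates ωB97M-V/def2-TZVPD, and a small network taught at this level on like steps corrected both geometries and energies. The complex was treated as a singlet at all three points. The direction of addition was set by the drawing and not found by the calculation, and the direction that puts Cu1 on C4 is not covered here. No other reactive group of the molecule was tested.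

The forecaster had the drawing, the kind of step, the method and a note on the starting form, and no number. The forecaster judged that the strongly donating carbene C3 would make copper electron-rich and stay a firmly held spectator while the angle at the metal opened toward a two-coordinate product. It reasoned that the vacant boron orbital could accept electron density from the alkene as C4 and B2 met, giving a compact four-centre saddle point. It expected boron to attack the unhindered terminal carbon C4 and copper to keep the substituted carbon C5, with the side chain adding only mild crowding and the distant nitro heterocycle having little electronic effect. It judged the barrier modest, as the side-on hold had to be partly repaid but the shift of boron to carbon was easy. It expected a strongly downhill step, with a weak alkene hold and a copper-boron bond traded for a strong boron-carbon bond and a copper-alkyl bond. It reasoned that the saddle point would come early to middling, with the copper-boron bond stretching only a little while boron stayed in contact with the metal.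

Counting starts at the starting minimum, with gas-phase electronic energy. The step takes a climb of 10.8 kcal/mol to the saddle point. The barrier is that of a single starting conformer. For the barrier the forecast was 10.5 kcal/mol, 0.3 kcal/mol too low. The step ends 24.1 kcal/mol below its start, which leaves a return barrier of 34.9 kcal/mol. The forecast of -25.0 kcal/mol for end minus start lay 0.9 kcal/mol too low.

Now follow the metal through the step. Cu1-B2 is 2.04 Å in the reactant form and 2.06 Å in the transition state. The guess of 2.16 Å for Cu1-B2 in the transition structure lay 0.10 Å too long. In the reactant form Cu1-C4 is 2.03 Å, at the saddle point 1.98 Å, in the product form 2.93 Å. Cu1-C5 goes from 2.14 Å through 2.02 Å at the transition state to 1.96 Å. C5-C4 passes from 1.39 Å through 1.48 Å at the saddle to 1.56 Å. Cu1-C3 runs from 1.99 Å through 1.91 Å in the transition structure to 1.93 Å.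

The end drawing is a copper alkyl: C5 now carries Cu1, one hydrogen, C4 and the benzylic methylene, and it is a stereocentre. The pinacol ring now sits on C4. C4-B2 is 1.56 Å in the product form. No length is given for C4-B2 at the saddle point, where the method is less certain.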